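The same two molecules go in on both paths, and the same two new bonds get made. What differs is the name each path goes by, endo or exo, and the product it leaves behind. The reaction as drawn for the endo path is `C[c:4]1o[c:5](C)[cH:9][cH:8]1.C[C:3](C1CC1)=[S:6]>>C[C@@:4]12O[C@@:5](C)([CH:9]=[CH:8]1)[S:6][C@@:3]2(C)C1CC1`.

Start with the partners. The diene is `C[c:4]1o[c:5](C)[cH:9][cH:8]1`, a five-membered ring with an oxygen between C4 and C5 and a methyl group on each of those two carbons. C8 and C9 are the ring carbons that carry hydrogen. The dienophile is `C[C:3](C1CC1)=[S:6]`. Its double bond joins C3 to the sulfur S6, and C3 also carries a methyl group and the cyclopropyl group.

Now join them up. Two bonds form: C4-C3 and C5-S6. C3-S6 drops to a single bond. C8-C9 rises to a double bond, and C4-C8 and C9-C5 each drop to a single bond. In the product, C4, C8, C9, C5, S6 and C3 make a six-membered ring, with the oxygen bridging C4 and C5. C3 now has four different neighbours: the methyl group, the cyclopropyl group, C4 and S6. The endo path ends at `C[C@]12C=C[C@](C)(O1)S[C@@]2(C)C1CC1` and the exo path at `C[C@]12C=C[C@](C)(O1)[C@](C)(C1CC1)S2`. Both products have the same atoms joined in the same way, and they differ only in their arrangement in space. At the transition state of each path, the reacting atoms form a ring of six atoms.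

That leaves three open questions for anyone choosing between the two drawings. How high is the barrier on each path? How far have the new bonds come at each transition state, and do the two paths differ there? And what does each product come to in energy, set against the starting pair?

Take the barriers to begin with. For the energies, what follows is electronic energy at ωB97M-V/def2-TZVP on geometries from B3LYP-D3(BJ)/def2-SVP in the gas phase, with each barrier counted from the separated molecules, wherever nothing else is named. Each path comes to its barrier at its own transition state, and in the calculation the barrier in electronic energy above the separated molecules at ωB97M-V/def2-TZVP//B3LYP-D3(BJ)/def2-SVP in the gas phase on the endo path, 14.2 kcal/mol, and that on the exo path, 13.8 kcal/mol, are about the same. Written as a gap, the barrier in electronic energy above the separated molecules at ωB97M-V/def2-TZVP//B3LYP-D3(BJ)/def2-SVP in the gas phase of the exo path and that of the endo path lie 0.4 kcal/mol apart, which counts as about the same. On the fork itself, the exo path and the endo path lie too close to name a winner.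

Next, the two transition states themselves. Where does each one stand on the way from the separate partners to the bridged ring, and do the endo and exo structures share the work between the two new bonds in different ways? For this part, the charges are IAO charges and the bond orders are of Wiberg's kind, in the IAO basis, at B3LYP-D3(BJ)/def2-SVP. Placed along the reaction path, the transition state is central in both paths. Going through the new bonds and the four atoms that carry them, the two paths are about the same in the share of its change in bond order that C4-C3 has made, the share of its change in bond order that C5-S6 has made, the charge on C4, the charge on C5, the charge on C3 and the charge on S6, all at the transition state.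

Then the far end of each path. Each product keeps one carbon-carbon double bond in the new ring, between C8 and C9, beside the oxygen bridge and the new sulfur link. For the step from the starting molecules to these products, the reaction energy in electronic energy between the separate, relaxed molecules of the two sides at ωB97M-V/def2-TZVP//B3LYP-D3(BJ)/def2-SVP in the gas phase on the endo path, -9.3 kcal/mol, and that on the exo path, -9.0 kcal/mol, are about the same.

One further pair of barriers comes from the method that produced the geometries. The barrier in electronic energy above the separated molecules at B3LYP-D3(BJ)/def2-SVP in the gas phase on the endo path, 11.0 kcal/mol, and that on the exo path, 10.7 kcal/mol, are about the same.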